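Which atoms make up the ring in which the bonds change, and what can be read off the structures before any energy is asked for? The step as drawn is `CC(C)/[CH:9]=[S+:4]/[O-:6].N#Cc1cccc([C:2]#[CH:8])c1>>CC(C)[C@H:9]1[S:4][O:6][C:2](c2cccc(C#N)c2)=[CH:8]1`. As drawn, from left to right, this step is a 1,3-dipolar cycloaddition of a sulfine (a thiocarbonyl oxide) to an alkyne. At the saddle point the reacting atoms form a ring of five atoms: C9, S4, O6, C2 and C8.

Go round that ring and check each atom against the drawing. C9 carries the isopropyl group and one hydrogen. C8 is the end carbon of the alkyne and keeps its hydrogen. C2 carries the benzene ring with the cyano group. Two bonds form, C9-C8 and O6-C2. C9-S4 drops to a single bond. C8-C2 is a triple bond on the left and a double bond on the right. S4 and O6 carry formal charges on the left, plus and minus, and neither carries one on the right.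

The drawing stops there. How high is the saddle point, and how much of that answer belongs to the level used? The saddle point and the minima on both sides were optimised at B3LYP-D3(BJ)/def2-SVP, and each other level is a single point on those geometries. A sceptic asks next what exactly is being counted: energies are given in electronic energy at B3LYP-D3(BJ)/def2-SVP in the gas phase, unless something else is named, and a barrier is counted from the separated molecules.

For the barrier, the calculation gives a barrier in electronic energy above the separated molecules at B3LYP-D3(BJ)/def2-SVP in the gas phase that comes to 9.3 kcal/mol. The whole step comes out with a -67.6 kcal/mol reaction energy in electronic energy between the separate, relaxed molecules of the two sides at B3LYP-D3(BJ)/def2-SVP in the gas phase.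

Would a second level return the same barrier on these structures? Take the next level on the same geometries. Its result is a barrier in electronic energy above the separated molecules at M06-2X/6-311+G(d,p)//B3LYP-D3(BJ)/def2-SVP in the gas phase that comes to 15.7 kcal/mol. What is the shift against the level of the optimisation? Going from B3LYP-D3(BJ)/def2-SVP to M06-2X/6-311+G(d,p)//B3LYP-D3(BJ)/def2-SVP, in electronic energy in the gas phase, raises the barrier, counted from the separated molecules, by 6.5 kcal/mol. And what of the whole step? The computed value is a -64.4 kcal/mol reaction energy in electronic energy between the separate, relaxed molecules of the two sides at M06-2X/6-311+G(d,p)//B3LYP-D3(BJ)/def2-SVP in the gas phase.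

The same questions go to a third level. On those geometries, the answer for the saddle point is a barrier in electronic energy above the separated molecules at PBE0-D3(BJ)/def2-TZVP//B3LYP-D3(BJ)/def2-SVP in the gas phase that comes to 15.1 kcal/mol. Measured against the starting level, going from B3LYP-D3(BJ)/def2-SVP to PBE0-D3(BJ)/def2-TZVP//B3LYP-D3(BJ)/def2-SVP, in electronic energy in the gas phase, raises the barrier, counted from the separated molecules, by 5.8 kcal/mol. The last number to ask for is the energy of the whole step, and the calculation arrives at a -56.8 kcal/mol reaction energy in electronic energy between the separate, relaxed molecules of the two sides at PBE0-D3(BJ)/def2-TZVP//B3LYP-D3(BJ)/def2-SVP in the gas phase. Outside that comparison, ωB97M-V/def2-TZVP, which benchmarks usually find more accurate, gives this step a barrier of 20.4 kcal/mol and a reaction energy of -54.7 kcal/mol on the same geometries.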